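In `C[C@@H:5]1[O:6][CH:1]=[C:4]1C(F)F>>C/[CH:5]=[C:4](\C(F)F)[CH:1]=[O:6]`, what happens to the bonds O6-C5, O6-C1, C4-C5 and C1-C4?

As drawn, from left to right, this step is a four-electron ring opening of a 2H-oxete.

Start with the molecule on the left. It has one ring of four atoms, and going around it you meet C1, C4, C5 and O6. The oxygen O6 links C5 to C1, and C1 is joined to C4 by the one double bond of the ring. C1 carries a single hydrogen. C4 carries no hydrogen; its substituent is a difluoromethyl group, a carbon with two fluorines and a hydrogen. C5 is the saturated carbon of the ring: it carries a methyl group and a hydrogen, and it is drawn as a stereocentre. No atom in the structure has a formal charge, and the arrow starts from this one molecule.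

Now take the four bonds one at a time. O6-C5 breaks. It is the one bond on the list that is lost outright, and nothing in the drawing joins two atoms that were apart. O6-C1 rises to a double bond. C4-C5 rises to a double bond. C1-C4 drops to a single bond. The methyl group stays on C5 and the difluoromethyl group stays on C4.

The product, `C/[CH:5]=[C:4](/[CH:1]=[O:6])C(F)F`, has no ring. What is new in it is a formyl group, with O6 doubly bonded to C1, and a carbon-carbon double bond between C4 and C5. C4 now bears the formyl group and the difluoromethyl group, and C5 bears the methyl group and a hydrogen. The drawing places the methyl group and the difluoromethyl group on the same side of that double bond.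

B3LYP-D3(BJ)/def2-SVP for energies, geometries and harmonic frequencies alike, an ideal gas at 298.15 K and 1 atm; in this class one molecule passes through the saddle point, and barriers count from the reactant at its lowest located minimum. From electronic to Gibbs free energy a barrier adds three changes: zero-point energy, thermal enthalpy, and entropy times minus the temperature. 22.1 kcal/mol in electronic energy, 19.6 kcal/mol in free energy: a correction of -2.5 kcal/mol. One molecule keeps its translation and nearly all its rotation: the entropy term alone comes to -0.7 kcal/mol. Four in five of 212 counted reactions of the class show a correction from -2.6 kcal/mol to -1.0 kcal/mol, median -1.9 kcal/mol; here it lies inside that range. For a further reaction of the class: its electronic barrier less 1.9 kcal/mol, margin 0.9 kcal/mol: enough in at least four of five counted reactions. What the median correction gives here, 20.2 kcal/mol, misses the computed 19.6 kcal/mol by 0.6 kcal/mol: inside the margin.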